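`CC(C)(Br)[C:1]#[CH:6].C[S:2][OH:5]`

On the alkyne, C1 carries a carbon bearing a bromine and two methyl groups, while C6 at the other end carries only its own hydrogen. On the sulfenic acid, S2 carries a methyl group and O5, and O5 carries H5. The reaction as drawn is `CC(C)(Br)[C:1]#[CH:6].C[S:2][OH:5]>>CC(C)(Br)/[CH:1]=[CH:6]/[S@@:2](C)=[O:5]`. The step drawn here, read from left to right, is a syn addition of a sulfenic acid to an alkyne over five centres, giving the vinyl sulfoxide. Two bonds form and one breaks. H5 passes from O5 to C1: the O5-H5 bond breaks and the C1-H5 bond forms. S2 attaches to the alkyne end that carries the hydrogen, through the new C6-S2 bond. New in the product are the double bond between C1 and C6 where the alkyne had its triple bond, the former H5 on C1, sulfur on C6, and the double bond from S2 to O5. Both barriers are electronic energies in the gas phase, counted from the separated molecules, on geometries from B3LYP-D3(BJ)/def2-SVP. From B3LYP-D3(BJ)/def2-SVP to B3LYP-D3(BJ)/def2-TZVP this step's barrier goes from 6.7 kcal/mol to 8.1 kcal/mol: by +1.4 kcal/mol. Computed alike, 338 steps of its class show a median move of +1.7 kcal/mol; eight of ten moves range from +1.2 kcal/mol to +2.8 kcal/mol: this step lies inside that span. Take the barrier at B3LYP-D3(BJ)/def2-SVP of a next step computed alike and add the median of its class; the barrier at B3LYP-D3(BJ)/def2-TZVP should lie within 1.1 kcal/mol of that: it held in eight of ten or more of these steps. Left as it stands, this step's 6.7 kcal/mol at B3LYP-D3(BJ)/def2-SVP lies 1.4 kcal/mol from its barrier at B3LYP-D3(BJ)/def2-TZVP; counting the median in, the sum is 8.4 kcal/mol, the distance 0.3 kcal/mol: within the allowance. This step belongs to the 338 steps counted.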